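Which bonds have to be made and broken in `FC(F)(F)c1ccc([N:6]=[N+:4]=[N-:2])cc1.CS(=O)(=O)[C:9]#[N:5]>>CS(=O)(=O)[c:9]1[n:6](-c2ccc(C(F)(F)F)cc2)[n:4][n:2][n:5]1`? Two bonds form, N6-C9 and N2-N5, and the drawing marks none as broken outright. As drawn, from left to right, this step is a 1,3-dipolar cycloaddition of an organic azide to a cyano group. What are the two molecules on the left? One is an aryl azide: a benzene ring carrying a chain of three nitrogens at one carbon and a trifluoromethyl group at the carbon across the ring. In that chain N6 is the nitrogen on the benzene ring, N4 is the middle one with a formal plus charge, and N2 is the terminal one with a formal minus charge. The other is a small nitrile, in which C9 carries a methylsulfonyl group and is triply bonded to N5. And on the right? There stands one molecule, a tetrazole, a five-membered ring of four nitrogens and one carbon, with no formal charges on it. Walking round it from C9 you pass N6, N4, N2 and N5 and arrive back at C9. Where does each end of the azide land? N6, the nitrogen with the aryl group, is now bonded to C9, the carbon with the methylsulfonyl group, and these two substituents stand on neighbouring ring atoms. N2, the terminal nitrogen, is bonded to N5. What of the multiple bonds you began with? C9-N5, triple in the nitrile, is now a ring bond, and N6-N4 and N4-N2, double in the azide as drawn, are ring bonds too. The class is one in which two molecules become one; both reaction energies are differences between the separate, relaxed molecules of the two sides, product side less reactant side; geometries, harmonic frequencies and energies are all computed at B3LYP-D3(BJ)/def2-SVP in the gas phase. The correction of this step is +3.9 kcal/mol: its reaction energy is -37.7 kcal/mol in electronic energy and -33.8 kcal/mol with zero-point energy. Every vibration keeps some energy even at absolute zero, its zero-point energy, and the correction is the change of that energy; where two molecules join, part of their translation and rotation turns into new vibrations, which add to the product side's zero-point energy. Across all classes, over 30,156 computed steps in which two molecules become one (none larger than 28 non-hydrogen atoms), the median correction is +4.5 kcal/mol, four in five from +3.4 kcal/mol to +5.6 kcal/mol; where no class is known, the rule by the count of molecules serves: add 4.5 kcal/mol to the electronic reaction energy and keep a margin of 1.1 kcal/mol. That margin comes from the classes counted, most of them cycloadditions, and holds less often outside them. The 31 steps counted for this class have their median correction at +4.0 kcal/mol, and four in five of the corrections lie between +3.8 kcal/mol and +4.3 kcal/mol; this step's own correction lies inside that range. To estimate the reaction energy with zero-point energy of a further step of this class, add 4.0 kcal/mol to its electronic reaction energy and allow a margin of 0.3 kcal/mol, that range's farthest reach from its median, which covers at least four in five of the counted steps; what the margin covers is the correction's spread, not the error of a reaction energy. For this step the estimate by the count of molecules is -33.2 kcal/mol, the computed value -33.8 kcal/mol: 0.6 kcal/mol away, inside the count's margin of 1.1 kcal/mol. The class's rule on this step: -37.7 kcal/mol plus 4.0 kcal/mol gives -33.7 kcal/mol, which lies 0.1 kcal/mol from the computed -33.8 kcal/mol, inside the class's margin of 0.3 kcal/mol; of the two the class's rule lands nearer.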